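How close can someone come to a barrier and a transition state with nothing but the drawn structures to go on?

Let us take one case and go through it item by item. The forecaster saw the structures, the bonds that change, the level, the medium and the question, and it saw no number of the calculation. Here is the step it looked at: `CCCC[S:4]C.C1C[CH:9]([Cl:8])C1>>CCCC[S@+:4](C)[CH:9]1CCC1.[Cl-:8]`. As drawn, from left to right, this step is a bimolecular alkylation of a sulfide by an alkyl halide to a sulfonium salt. Partner A is `CCCC[S:4]C`, which bears S4, and partner B is `[Cl:8][CH:9]1CCC1`, which bears Cl8 and C9.

Read the drawing with me. S4 is the sulfur of partner A, and it carries a butyl chain and a methyl group. Partner B holds a four-membered carbon ring. C9 is the ring carbon that bears Cl8, and its neighbours in the ring are two methylene groups. Both molecules on the left are neutral, while the right side shows a cation and a chloride anion. S4-C9 forms and C9-Cl8 breaks.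

From this the forecaster reasoned toward a barrier. To the forecaster, a neutral sulfide would be only a moderate nucleophile. The two ring methylenes should hinder the approach of sulfur to C9. The forecaster judged the small ring to be the heaviest factor, since the attacked carbon would have to flatten against the narrow ring angle. Chloride was thought to be an adequate leaving group. The forecaster inferred a free energy barrier from these features. For the geometry, the forecaster expected C9-Cl8 to be stretched well beyond its normal length. It expected S4-C9 to be similarly long. The forecaster argued that charge separation would cost free energy and would push the transition state toward the product side. It concluded that the transition state would be late.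

Now the calculation, one item at a time. The path runs in one stage, and its saddle point has a single imaginary frequency of 353i cm-1. S4-C9 makes up 49% of the stretching of the two forming and breaking bonds in the imaginary mode, and C9-Cl8 makes up 51% of the stretching of the two forming and breaking bonds in the imaginary mode.

What about the lengths? For the bond being made, the optimised path has S4-C9 at 1.83 Å at the product end of the path and S4-C9 at 2.65 Å at the transition state. The forecast of 2.50 Å for S4-C9 is 0.15 Å shorter than the calculated value and counts as a hit. For the bond being broken, the same path has C9-Cl8 at 1.83 Å at the reactant end of the path and C9-Cl8 at 2.53 Å at the transition state. As to that bond at the saddle point, the forecast of 2.45 Å for C9-Cl8 is 0.08 Å shorter than the calculated value and counts as a hit. The three atoms of the exchange make an angle S4-C9-Cl8 of 154° at the transition state.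

How far have the two bonds come at that point? The bond orders are of Wiberg's kind, in the IAO basis and the charges are IAO charges, at B3LYP-D3(BJ)/ma-def2-SVP (with p functions on hydrogen). In those terms the calculation has S4-C9 with a bond order of 0.30 at the transition state and C9-Cl8 with a bond order of 0.35. S4-C9 has made 31% of its change in bond order, and C9-Cl8 has made 64% of its change in bond order. On average the two forming and breaking bonds stand at 48% of their change in bond order, with a synchronicity of 0.66 at the transition state. At the transition state, S4-C9 is less advanced than C9-Cl8. On the overall look of the saddle point, the blind forecast that the transition state would be late does not hold: this is a central transition state.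

What do the reacting atoms carry? On S4 the calculation has 0.03 e on S4 at the reactant end of the path and 0.21 e on S4 at the transition state. C9 shows -0.06 e on C9 at the reactant end of the path and 0.08 e on C9 at the transition state. Cl8 shows -0.19 e on Cl8 at the reactant end of the path and -0.73 e on Cl8 at the transition state. Between the partners, partner A has given up 0.25 e of charge at the transition state, and partner B has taken up 0.25 e of charge at the transition state.

Now the energies. Barriers are counted from the complex of the two partners; unless something else is named they are given in free energy (low modes after Grimme, 1 atm), in a conductor-like polarizable continuum model of acetonitrile, at ωB97M-V/def2-TZVP//B3LYP-D3(BJ)/ma-def2-SVP (with p functions on hydrogen); the geometries were optimised in that medium too. Partner A has the HOMO of partner A at -6.2 eV at B3LYP-D3(BJ)/ma-def2-SVP (with p functions on hydrogen) and the LUMO of partner A at 0.3 eV at B3LYP-D3(BJ)/ma-def2-SVP (with p functions on hydrogen). Partner B has the HOMO of partner B at -8.1 eV at B3LYP-D3(BJ)/ma-def2-SVP (with p functions on hydrogen) and the LUMO of partner B at 0.1 eV at B3LYP-D3(BJ)/ma-def2-SVP (with p functions on hydrogen). Across the two partners, the gap from the HOMO of partner A to the LUMO of partner B at B3LYP-D3(BJ)/ma-def2-SVP (with p functions on hydrogen), 6.3 eV, is smaller than the gap from the HOMO of partner B to the LUMO of partner A at B3LYP-D3(BJ)/ma-def2-SVP (with p functions on hydrogen), 8.4 eV.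

What does it cost to bring the partners into the shape of the saddle point? Partner by partner, the 0.1 kcal/mol of electronic energy to distort partner A, the 26.9 kcal/mol of electronic energy to distort partner B and the electronic interaction energy of -10.8 kcal/mol between them add up to the barrier of 16.2 kcal/mol in electronic energy above the separated molecules at B3LYP-D3(BJ)/ma-def2-SVP (with p functions on hydrogen) in a conductor-like polarizable continuum model of acetonitrile. The step overall comes to a reaction energy of -3.8 kcal/mol in free energy (low modes after Grimme, 1 atm) between the minima at the two ends of the path at ωB97M-V/def2-TZVP//B3LYP-D3(BJ)/ma-def2-SVP (with p functions on hydrogen) in a conductor-like polarizable continuum model of acetonitrile. At this level, the guess that charge separation would cost free energy does not hold for the step as a whole, which runs downhill between those minima.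

And the height of the saddle point? The calculation gives a barrier in free energy (low modes after Grimme, 1 atm) above the complex of the two partners at ωB97M-V/def2-TZVP//B3LYP-D3(BJ)/ma-def2-SVP (with p functions on hydrogen) in a conductor-like polarizable continuum model of acetonitrile that comes to 28.1 kcal/mol. The blind forecast of 32.0 kcal/mol for the barrier in free energy (low modes after Grimme, 1 atm) above the complex of the two partners at ωB97M-V/def2-TZVP//B3LYP-D3(BJ)/ma-def2-SVP (with p functions on hydrogen) in a conductor-like polarizable continuum model of acetonitrile lies 3.9 kcal/mol over the calculated value.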